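By the time this step reaches its transition state, what has actually happened to the ring? Let us put the reaction on the board: `c1ccc(-[c:5]2nc[cH:2][n:6][n:3]2)cc1.Cl[C:9]#[CH:7]>>Cl[c:9]1[cH:2]cn[c:5](-c2ccccc2)[cH:7]1.[N:6]#[N:3]`. Partner A is `c1ccc(-[c:5]2nc[cH:2][n:6][n:3]2)cc1`, which bears C2, N3, C5 and N6, and partner B is `[CH:7]#[C:9]Cl`, which bears C7 and C9. As drawn, from left to right, this step is a Diels-Alder reaction of a triazine or pyridazine with an alkyne in which dinitrogen leaves in the same kinetic step. From the saddle point the path followed at this level leads down to the aromatic ring and dinitrogen and passes the bicyclic adduct's geometry without stopping at a minimum.

We start with what the drawing tells us. Partner A has six ring atoms, three of them nitrogen. C5 carries the phenyl group and C2 carries a hydrogen. In partner B, C9 carries the chlorine and C7 a hydrogen. Two bonds have to form, C5-C7 and C2-C9. Two have to break, C5-N3 and N6-C2, and N3 and N6 leave as dinitrogen. That gives us plenty to ask. Do the two new bonds grow at one pace? Do the ring bonds give way while the new bonds are still long? And which way do electrons pass between the partners?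

Let us go to the saddle point. The optimised structure has lengths of 2.22 Å for C5-C7 and 2.12 Å for C2-C9 and 1.39 Å for C5-N3 and 1.38 Å for N6-C2 at the transition state. The two ring bonds set out from C5-N3 at 1.34 Å at the reactant end of the path and N6-C2 at 1.33 Å. The new bonds are heading for C5-C7 at 1.41 Å at the product end of the path and C2-C9 at 1.39 Å.

Lengths alone give us no common scale, so we need a second measure. By bond order is meant the Wiberg bond order in the IAO basis, by charge the IAO charge, at B3LYP-D3(BJ)/def2-SVP. On that scale, C5-C7 has covered 23% of the way to its product bond order at the transition state, and C2-C9 has covered 26% of the way to its product bond order. At the transition state, C2-C9 and C5-C7 are about equally far along. Turning to the ring, C5-N3 has covered 15% of the way to its product bond order at the transition state, and N6-C2 has covered 16% of the way to its product bond order. N6-C2 and C5-N3 are about equally far along at the transition state.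

And the sequence of events? Along the path C5-N3 lags behind C5-C7, and along the path C2-C9 changes before N6-C2. What about the two bonds that stay, N3-N6 and C7-C9? The saddle point holds N3-N6 with a bond order of 1.64 at the transition state and C7-C9 with a bond order of 2.41.

Where does this structure lie between the two ends? The four forming and breaking bonds have made 20% of their change in bond order on average, and the transition state is early. The path runs in two stages through a single transition state, with no minimum between them.

Now the electrons. Which pairing of frontier orbitals lies closer? The gap from the HOMO of partner A to the LUMO of partner B at B3LYP-D3(BJ)/def2-SVP, 7.4 eV, is larger than the gap from the HOMO of partner B to the LUMO of partner A at B3LYP-D3(BJ)/def2-SVP, 5.4 eV. Does charge pass across at the saddle point? We read a net charge of 0.00 e on partner A at the transition state and a net charge of 0.00 e on partner B at the transition state.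

That leaves the energies, so we fix our convention. Unless something else is named, barriers are counted from the complex of the two partners and given in electronic energy, in the gas phase, at ωB97X-D/def2-SVP//B3LYP-D3(BJ)/def2-SVP. How high is the climb? The calculation gives a 30.0 kcal/mol barrier at ωB97X-D/def2-SVP//B3LYP-D3(BJ)/def2-SVP in the gas phase, in electronic energy, above the complex of the two partners. And where does the step end? The path closes with a -103.6 kcal/mol reaction energy at ωB97X-D/def2-SVP//B3LYP-D3(BJ)/def2-SVP in the gas phase, in electronic energy, between the minima at the two ends of the path.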